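Two bonds concern us on this board, one to make and one to break, and here they are in the drawn step: `c1cc(ccc1/N=N/c1cc2ccccc2[cH:9][c:8]1[O:3][C:7]([CH:4]=[CH2:5])(C)C)S(Nc1ncc(C)s1)(=O)=O>>[CH2:5]([C@@H:9]1[C:8](=[O:3])C(=Cc2c1cccc2)/N=N/c1ccc(S(=O)(Nc2ncc(C)s2)=O)cc1)[CH:4]=[C:7](C)C`. C5-C9 has to form, and C7-O3 has to break. As drawn, the step is the Claisen rearrangement of an allyl aryl ether.

Let us see what sits on these atoms. C7 carries two methyl groups and is bonded to O3 and to C4. C4 is double-bonded to C5, a methylene end. O3 sits on C8 of the fused ring system, and C9 is the neighbouring ring carbon, which bears one hydrogen. The other ring neighbour of C8 carries the azo group. In the product, C9 bears that hydrogen and C5, and the two methyl groups remain on C7.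

The drawings ask for changes beyond our two bonds. C5-C4 turns into a single bond and C4-C7 becomes double. On the ring side, C8-C9 becomes single and O3-C8 rises to a double bond.

How long are the two key bonds in each picture? The reactant has C7-O3 at 1.46 Å at the reactant end of the path. The saddle point shows C5-C9 of length 2.21 Å and C7-O3 at 2.06 Å in the transition state. The product has C5-C9 at 1.56 Å in the path's last minimum.

A word on terms: bond orders are Wiberg values, computed with GFN2-xTB. How far has each bond changed at the transition state? The two key bonds appear as C5-C9 with a bond order of 0.32 in the transition structure and C7-O3 with a bond order of 0.29. The ring side has C8-C9 with a bond order of 1.25 and O3-C8 with a bond order of 1.45. The allyl side has C4-C7 with a bond order of 1.37 and C5-C4 with a bond order of 1.52.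

Now we can ask about energies. For these, gas-phase electronic energy is meant, measured from the minimum on the reactant side, except where stated. The origin of geometries and energies is the neural network potential OrbMol v2. How high is the climb? The calculation gives a 28.5 kcal/mol barrier. And where does the step finish? For the step as a whole we have a reaction energy that comes to -3.8 kcal/mol from one end of the path to the other. A single starting conformer underlies the barrier. The potential aims to copy ωB97M-V in def2-TZVPD. The energy of the saddle point was lowered by three tenths of a kcal/mol, a shift fitted to DFT on similar steps.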